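Of the bonds to be made and broken in `N#Cc1ccc([C@H:6]2[CH:4]=[CH:8][S:7]2)cc1>>N#Cc1ccc(/[CH:6]=[CH:4]/[CH:8]=[S:7])cc1`, only S7-C6 breaks, and no two atoms that start apart become bonded. As drawn, from left to right, this step is a four-electron ring opening of a 2H-thiete. The reactant is a four-membered ring of S7, C6, C4 and C8, with a double bond between C4 and C8. S7 bears just its two ring bonds, to C6 and C8. C6 is the saturated ring carbon and a stereocentre: it carries one hydrogen and a phenyl ring with a cyano group para to the point of attachment. C4 and C8 carry one hydrogen each. When S7-C6 breaks, the ring opens to a chain running C6, C4, C8, S7. C4-C6 rises to a double bond, drawn trans, and C6 is now an alkene carbon bearing the aryl ring and its hydrogen. C8-C4 drops to a single bond. S7-C8 rises to a double bond, which makes the product a thioaldehyde with S7 as its terminal atom. On geometries from B3LYP-D3(BJ)/def2-SVP throughout: electronic energies in the gas phase, with barriers from the reactant at its lowest located minimum. At B3LYP-D3(BJ)/def2-SVP this step's barrier is 15.8 kcal/mol, at ωB97M-V/def2-TZVP 23.6 kcal/mol: a move by +7.8 kcal/mol. The median move among 106 steps of its class computed alike is +6.3 kcal/mol; eight of ten are found in the span from +5.5 kcal/mol to +7.8 kcal/mol: this step lies at the upper edge of that span. On a next step computed alike the B3LYP-D3(BJ)/def2-SVP barrier and the class's median together estimate the barrier that ωB97M-V/def2-TZVP would give, allowance 1.5 kcal/mol: it held in eight of ten or more of these steps. By themselves this step's two barriers differ by 7.8 kcal/mol; the class's median added gives a sum of 22.1 kcal/mol, 1.5 kcal/mol away: within the allowance. This step is one of the 106 steps counted.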